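`C1CC[CH:2]=[N+:8]([O-:4])C1.C/[CH:1]=[N:5]/C`

The ring in which the bonds change holds five atoms, C1, N5, C2, N8 and O4, and the reaction as drawn shows where they come from: `C1CC[CH:2]=[N+:8]([O-:4])C1.C/[CH:1]=[N:5]/C>>C[C@@H:1]1[O:4][N:8]2CCCC[C@@H:2]2[N:5]1C`. The step drawn here, read from left to right, is a 1,3-dipolar cycloaddition of a nitrone to an imine. The nitrone brings C2, N8 and O4, with a double bond between C2 and N8, a formal positive charge on N8 and a formal negative charge on O4. The imine brings C1 and N5, joined by a double bond, with a methyl group on each. Two bonds form, C2-N5 and O4-C1. C2-N8 drops to a single bond, and N5-C1 drops to a single bond. The transition state is the endo one.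

How high is this saddle point? Which kind of energy is meant, and where does the count begin? The same saddle point carries several numbers, each correct for its own kind of energy and its own zero.

The setting, unless another is named: electronic energy, ωB97M-V/def2-TZVP//B3LYP-D3(BJ)/def2-SVP, the gas phase, with a barrier measured from the separated molecules. The bare electronic energy is where the kinds of energy begin, and the calculation gives the step a barrier of 11.2 kcal/mol at ωB97M-V/def2-TZVP//B3LYP-D3(BJ)/def2-SVP in the gas phase, in electronic energy, above the separated molecules. With zero-point energy included, the step has a barrier of 13.3 kcal/mol at ωB97M-V/def2-TZVP//B3LYP-D3(BJ)/def2-SVP in the gas phase, in electronic energy with zero-point energy, above the separated molecules.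

The enthalpy of activation is the difference in enthalpy between the transition state and its starting point, which means the electronic energy corrected for zero-point energy, thermal energy and pressure-volume work. For this step the enthalpy gives a barrier of 12.4 kcal/mol at ωB97M-V/def2-TZVP//B3LYP-D3(BJ)/def2-SVP in the gas phase, in enthalpy, above the separated molecules. Free energy then brings a barrier of 26.5 kcal/mol at ωB97M-V/def2-TZVP//B3LYP-D3(BJ)/def2-SVP in the gas phase, in free energy (harmonic, 1 atm), above the separated molecules. The treatment of the low modes comes next, with a barrier of 26.9 kcal/mol at ωB97M-V/def2-TZVP//B3LYP-D3(BJ)/def2-SVP in the gas phase, in free energy (low modes after Grimme, 1 atm), above the separated molecules. A change of standard state leads to a barrier of 24.6 kcal/mol at ωB97M-V/def2-TZVP//B3LYP-D3(BJ)/def2-SVP in the gas phase, in free energy (harmonic, 1 M), above the separated molecules and to a barrier of 25.0 kcal/mol at ωB97M-V/def2-TZVP//B3LYP-D3(BJ)/def2-SVP in the gas phase, in free energy (low modes after Grimme, 1 M), above the separated molecules.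

From where is the barrier counted? Each number so far starts from the separated molecules. The two partners also form a complex at the reactant end of the path, and that minimum is a starting point of its own. From this complex the electronic energy gives a barrier of 18.8 kcal/mol at ωB97M-V/def2-TZVP//B3LYP-D3(BJ)/def2-SVP in the gas phase, in electronic energy, above the complex of the two partners. With zero-point energy the same zero gives a barrier of 19.9 kcal/mol at ωB97M-V/def2-TZVP//B3LYP-D3(BJ)/def2-SVP in the gas phase, in electronic energy with zero-point energy, above the complex of the two partners. The enthalpy from this zero is a barrier of 18.5 kcal/mol at ωB97M-V/def2-TZVP//B3LYP-D3(BJ)/def2-SVP in the gas phase, in enthalpy, above the complex of the two partners. The free energy from this zero is a barrier of 23.0 kcal/mol at ωB97M-V/def2-TZVP//B3LYP-D3(BJ)/def2-SVP in the gas phase, in free energy (harmonic, 1 atm), above the complex of the two partners.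

How far apart do the two zeros lie? Counted from the complex of the two partners the barrier in electronic energy at B3LYP-D3(BJ)/def2-SVP in the gas phase is 9.9 kcal/mol higher than counted from the separated molecules. The depth of the complex is no sharp number here: in a double-zeta basis close partners borrow each other's basis functions, and that lowers both the complex and the transition state by a few kcal/mol against the separated molecules.

The path ends at the product `C[C@@H]1ON2CCCC[C@@H]2N1C`, which has a five-membered ring fused to a six-membered ring. The step has a -20.6 kcal/mol reaction energy at ωB97M-V/def2-TZVP//B3LYP-D3(BJ)/def2-SVP in the gas phase, in electronic energy, between the minima at the two ends of the path. The same path has a -14.7 kcal/mol reaction energy at B3LYP-D3(BJ)/def2-SVP in the gas phase, in electronic energy, between the minima at the two ends of the path.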